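The pentafluorophenyl member is drawn as `C[N+:8]([B-:7](F)(F)[CH2:1][C:4](c1c(F)c(F)c(F)c(F)c1F)=[CH2:5])=[CH2:6]>>C[N:8]([B:7](F)F)[CH2:6][CH2:5][C:4](c1c(F)c(F)c(F)c(F)c1F)=[CH2:1]`, and the 3,5-difluorophenyl member as `C[N+:8]([B-:7](F)(F)[CH2:1][C:4](c1cc(F)cc(F)c1)=[CH2:5])=[CH2:6]>>C[N:8]([B:7](F)F)[CH2:6][CH2:5][C:4](c1cc(F)cc(F)c1)=[CH2:1]`.

Read from left to right, both reactions drawn here are of one class: each is a transfer of the allyl group from boron to the imine carbon within the adduct of an allylborane with an imine, over a ring of six, giving an aminoborane.

The reacting framework is the same in both reactions. Each reactant is an overall neutral molecule with two formal charges: B7 bears the negative charge and two fluorines, and N8 bears the positive charge and a methyl group. N8 is bonded to B7 and joined by a double bond to the methylene carbon C6. B7 also holds the methylene carbon C1, which is attached to C4, and C4 is joined by a double bond to the terminal methylene carbon C5. In each member, C5-C6 forms and C1-B7 breaks in the same step. As drawn, C5-C4 drops to a single bond, C4-C1 rises to a double bond, and N8-C6 drops to a single bond. The ring of reacting atoms runs through C1, C4, C5, C6, N8 and B7. The group that differs is the fluorinated phenyl ring on C4, an atom of that ring whose neighbours C1 and C5 each lose or gain a bond. In the pentafluorophenyl member, fluorine stands on each of the five open ring positions. In the 3,5-difluorophenyl member, fluorine stands on the two meta positions and hydrogen on the other three. Each product carries no formal charge: N8 holds its methyl group, B7 with two fluorines, and C6, which leads through C5 to C4, and C4 ends in the terminal methylene carbon C1.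

Which barrier is the lower is said only for gaps over 1.0 kcal/mol; electronic energy and the level B3LYP-D3(BJ)/def2-SVP apply to every barrier here; both media use one set of geometries, optimised in the gas phase; the two barriers have the same kind of zero: the reactant at its lowest located minimum.

The pentafluorophenyl member comes to a barrier of 7.1 kcal/mol in the gas phase, the 3,5-difluorophenyl member to one of 5.2 kcal/mol: the 3,5-difluorophenyl member has the lower barrier, by 1.9 kcal/mol.

In a conductor-like polarizable continuum model of acetonitrile the calculation gives 9.2 kcal/mol for the pentafluorophenyl member and 6.6 kcal/mol for the 3,5-difluorophenyl member; between the two lies a gap of 2.6 kcal/mol, the 3,5-difluorophenyl member being the lower.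

The change from the gas phase to the conductor-like model of acetonitrile moves the pentafluorophenyl member's barrier by +2.1 kcal/mol and the 3,5-difluorophenyl member's by +1.4 kcal/mol; the 3,5-difluorophenyl member's barrier less the pentafluorophenyl member's makes a gap of -1.9 kcal/mol before the change and of -2.6 kcal/mol after, a move of 0.7 kcal/mol.

Over 101 counted pairs, made of 97 reactions of this class, by size, the median move is 2.2 kcal/mol for a barrier and 0.5 kcal/mol for a gap, and eight gaps of ten move by 1.0 kcal/mol or less; among the 71 pairs with a called gap in the gas phase the order is the same in the conductor-like model of acetonitrile for 61, the other way round for none and too close to call for 10; this pair is one of those counted.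

With a further pair of the class in view, the gap in the conductor-like model of acetonitrile is estimated as the gap in the gas phase, plus or minus 1.0 kcal/mol in eight cases of ten; a barrier by itself moves by 2.2 kcal/mol in the median, at least twice as far as a gap (0.5 kcal/mol); these numbers leave aside how near the continuum model comes to the truth.

This pair's own move of the gap, 0.7 kcal/mol, lies within the 1.0 kcal/mol that covers eight cases of ten; the pair's order holds: the 3,5-difluorophenyl member has the lower barrier in the gas phase and in the conductor-like model of acetonitrile.

How often such an estimate holds was counted on some computed cases of the class; for further cases it may hold less often.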